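In `C1CO[B:7]([CH2:9][C:5]#[CH:8])O1.Fc1cc(F)cc([CH:4]=[O:2])c1>>Fc1cc(F)cc([C@H:4]([CH:8]=[C:5]=[CH2:9])[O:2][B:7]2OCCO2)c1`, C8-C4 and B7-O2 have to form and C9-B7 has to break. The step drawn here, read from left to right, is a propargylboration of an aldehyde, in which the far end of the triple bond takes the carbonyl carbon over a ring of six. Partner A is `[CH:8]#[C:5][CH2:9][B:7]1OCCO1`, which bears C5, B7, C8 and C9, and partner B is `[O:2]=[CH:4]c1cc(F)cc(F)c1`, which bears O2 and C4.

Start with the drawing. In partner A, B7 sits in a five-membered ring with two oxygens and a two-carbon bridge. C9 is the methylene between B7 and the triple bond C8-C5, and C8 is the end of that triple bond that carries a hydrogen. In partner B, C4 is the aldehyde carbon, double-bonded to O2 and attached to a benzene ring with two fluorines, each meta to C4. In the product, C5-C9 rises to a double bond, C8-C5 goes from triple to double, and O2-C4 drops to a single bond.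

That leaves several open questions. How far apart are the reacting atoms at the saddle point? How much of each change is done there? Does O2 reach B7 before C9 leaves it? Which partner gives up electrons?

The optimised structure has C8-C4 at 2.19 Å and B7-O2 at 1.53 Å and C9-B7 at 1.76 Å at the transition state. The path opens with a C9-B7 distance of 1.58 Å at the reactant end of the path. The new bonds end with a C8-C4 distance of 1.52 Å at the product end of the path and a B7-O2 distance of 1.35 Å.

To judge progress, a convention is needed: the charges are IAO charges and the bond orders are of Wiberg's kind, in the IAO basis, at B3LYP-D3(BJ)/def2-SVP. B7-O2 has made 65% of its change in bond order at the transition state. C8-C4 has made 31% of its change in bond order, and C9-B7 has made 31% of its change in bond order. At boron, along the path B7-O2 changes before C9-B7. For the path as a whole, along the path the bonds change in one stage, and the saddle point is central.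

As for the electrons, partner B has given up 0.07 e of charge at the transition state, and partner A has taken up 0.07 e of charge at the transition state.

Now the cost of the step. What follows is free energy (low modes after Grimme, 1 M) at ωB97X-D/def2-SVP on geometries from B3LYP-D3(BJ)/def2-SVP in the gas phase, with each barrier counted from the separated molecules, wherever nothing else is named. For this step the calculation gives a barrier of 23.6 kcal/mol above the separated molecules, in free energy (low modes after Grimme, 1 M) at ωB97X-D/def2-SVP//B3LYP-D3(BJ)/def2-SVP in the gas phase.

What does it cost to bend each partner into shape? The 43.1 kcal/mol of electronic energy to distort partner A, the 10.2 kcal/mol of electronic energy to distort partner B and the electronic interaction energy of -48.4 kcal/mol between them add up to the barrier of 4.9 kcal/mol in electronic energy above the separated molecules at B3LYP-D3(BJ)/def2-SVP in the gas phase.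

The computed step closes with a reaction energy of -27.8 kcal/mol between the separate, relaxed molecules of the two sides, in free energy (low modes after Grimme, 1 M) at ωB97X-D/def2-SVP//B3LYP-D3(BJ)/def2-SVP in the gas phase.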